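The bonds to be made in `O=[C:3]=[CH2:6].ClC=[C:9]=[O:5]>>O=[C:3]1[CH2:6]/[C:9](=C/Cl)[O:5]1` are C6-C9 and C3-O5. C6-C3 drops to a single bond. C9-O5 drops to a single bond as well. As drawn, from left to right, this step is a [2+2] cycloaddition of two ketenes to a 4-alkylidene beta-lactone (the diketene type).

Which atoms come from which molecule? The plain ketene, `O=[C:3]=[CH2:6]`, brings the methylene carbon C6 and its neighbour C3, which also carries an oxygen atom. The chlorine-bearing ketene, `ClC=[C:9]=[O:5]`, brings C9 and O5. In that molecule C9 stands between O5 and the carbon that holds the chlorine. Each ketene gives two neighbouring atoms to the new ring.

What does the drawn product contain? The molecule `O=[C:3]1[CH2:6]/[C:9](=C/Cl)[O:5]1` holds a four-membered ring. Its members are C3, C6, C9 and O5. One new bond joins carbon to carbon, and the other joins carbon to oxygen. C3 keeps its oxygen outside the ring as a carbonyl group. C6 is a methylene group with C3 and C9 as its ring neighbours. C9 keeps its double bond to the carbon with the chlorine, and that double bond lies outside the ring. The chlorine and the oxygen on C3 appear in none of the changing bonds.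

Where do the atoms stand on the way to that ring, and at what energy? Two gaps between the ketenes are the things to watch, the one between C6 and C9 and the one between C3 and O5. Barriers are counted from the complex of the two partners; unless something else is named they are given in electronic energy, in the gas phase, at B3LYP-D3(BJ)/def2-SVP. Charges are IAO charges and bond orders are Wiberg bond orders in the IAO basis. 26% into the stretch of the path in which the bonds change, the electronic energy at B3LYP-D3(BJ)/def2-SVP in the gas phase stands at 13.1 kcal/mol above the complex of the two partners; C6-C9 is 1.93 Å long (bond order 0.40), C3-O5 is 2.78 Å long (0.06).

Where on this stretch does the transition state lie? The transition state comes at 48% of the stretch of the path in which the bonds change, and judged by how far the bond changes have come, the transition state is central.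

How high is that saddle point? The climb to it comes out as a 17.2 kcal/mol barrier in electronic energy above the complex of the two partners at B3LYP-D3(BJ)/def2-SVP in the gas phase. Beside it stands a 17.5 kcal/mol barrier in electronic energy above the complex of the two partners at ωB97M-V/def2-TZVP//B3LYP-D3(BJ)/def2-SVP in the gas phase.

How many stages does the path have? The path has a single stage.

Do the two new bonds change together or one after the other? Along the path C6-C9 changes before C3-O5. C6-C9 reaches half of its change at 31% of the stretch of the path in which the bonds change, and C3-O5 reaches half of its change at 72% of that stretch. At the saddle point itself the same two bonds can be compared. C6-C9 is further along than C3-O5 at the transition state.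

What is there to see once the saddle point lies behind the atoms? The four ring atoms are the place to look, with the gap between C3 and O5 as the one to read. 76% into the stretch of the path in which the bonds change, the electronic energy at B3LYP-D3(BJ)/def2-SVP in the gas phase stands at 4.9 kcal/mol above the complex of the two partners; C6-C9 is 1.53 Å long (bond order 0.93), C3-O5 is 1.85 Å long (0.55). At 76% of that stretch the path is not yet at its end: the energy there lies 34.6 kcal/mol above the minimum at the product end of the path. The calculation gives a reaction energy in electronic energy between the minima at the two ends of the path at B3LYP-D3(BJ)/def2-SVP in the gas phase that comes to -29.7 kcal/mol.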